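Notes to self on the azide and alkyne fork. Start with the drawing. In `C[N:6]=[N+:9]=[N-:8]` the one methyl group sits on N6, N9 is the central nitrogen with the formal positive charge, and N8 is the bare end with the formal negative charge. The other molecule is `COCC[C:4]#[CH:3]`. C3 is the alkyne end and carries a hydrogen. C4 carries a chain of two methylene groups ending in a methyl ether, and the chain's oxygen stands two carbons away from C4.

Each end of the azide has to meet one alkyne carbon, so two bonds form and a five-membered ring closes. There are two ways to pair the ends. The substituted carbon at terminal nitrogen path is `C[N:6]=[N+:9]=[N-:8].COCC[C:4]#[CH:3]>>COCC[c:4]1[n:8][n:9][n:6](C)[cH:3]1`: N6-C3 forms, N8-C4 forms, and the product is `COCCc1cn(C)nn1`. The substituted carbon at substituted nitrogen path is `C[N:6]=[N+:9]=[N-:8].COCC[C:4]#[CH:3]>>COCC[c:4]1[n:6](C)[n:9][n:8][cH:3]1`: N6-C4 forms, N8-C3 forms, and the product is `COCCc1cnnn1C`. Both products have the same ring atoms and the same two groups. They differ in whether the methyl-bearing nitrogen is bonded to the chain-bearing carbon.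

The forecaster reasoned that the ether-ended chain would be a weak inductive donor. It expected that neither alkyne end would have a dominant orbital coefficient. The forecaster mistook N8 for the nucleophilic end of the azide and N6 for the electrophilic end, though in an azide the substituted nitrogen is the nucleophilic end and the bare end is the electrophilic one. C4 was thought to stabilise developing positive character better than C3. On that mistaken view of the azide, the forecaster reasoned that this should give a small push toward N8 bonding to C4. The forecaster argued that bonding N6 to C4 would bring the methyl and the chain together, and that this should raise the barrier of that pairing. The forecaster expected that the path joining N8 to C4 and N6 to C3 would have the lower barrier, and it guessed a definite gap between the two.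

Unless something else is named, an energy here is an electronic energy at ωB97M-V/def2-TZVP on geometries from B3LYP-D3(BJ)/def2-SVP in the gas phase and a barrier is counted from the separated molecules. On the order of the two barriers, the blind forecast that the substituted carbon at terminal nitrogen path would have the lower barrier holds: the barrier in electronic energy above the separated molecules at ωB97M-V/def2-TZVP//B3LYP-D3(BJ)/def2-SVP in the gas phase on the substituted carbon at substituted nitrogen path, 22.3 kcal/mol, is higher than that on the substituted carbon at terminal nitrogen path, 20.2 kcal/mol. The blind forecast of 1.5 kcal/mol for the gap by which the substituted carbon at terminal nitrogen path would lie below the other, both barriers taken in electronic energy above the separated molecules at ωB97M-V/def2-TZVP//B3LYP-D3(BJ)/def2-SVP in the gas phase, came out 0.6 kcal/mol too small, which counts as a hit.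

Now the saddle points themselves. What do the two new bonds look like there, and does one of them run out in front? By bond order is meant the Wiberg bond order in the IAO basis, at B3LYP-D3(BJ)/def2-SVP. Start with the pairing of N8 with C4 and N6 with C3. The optimised structure shows N6-C3 at 2.18 Å and N8-C4 at 2.20 Å at the transition state of the substituted carbon at terminal nitrogen path. Here N6-C3 stands at 22% of its change in bond order, and N8-C4 stands at 21% of its change in bond order. At the transition state of the substituted carbon at terminal nitrogen path, N6-C3 and N8-C4 are about equally far along.

Same questions for the other pairing, where the methyl-bearing N6 goes to the chain-bearing C4. N8-C3 at the transition state of the substituted carbon at substituted nitrogen path, 2.13 Å, is shorter than N6-C4, 2.23 Å. Here N6-C4 stands at 20% of its change in bond order at the transition state of the substituted carbon at substituted nitrogen path, and N8-C3 stands at 24% of its change in bond order. N8-C3 and N6-C4 are about equally far along at the transition state of the substituted carbon at substituted nitrogen path. Along the reaction coordinate, the transition state is early in both paths.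

Back to the fork, with both saddle points in hand. In the calculation, the substituted carbon at terminal nitrogen path is favoured over the substituted carbon at substituted nitrogen path, of the paths computed, and the barrier in electronic energy above the separated molecules at ωB97M-V/def2-TZVP//B3LYP-D3(BJ)/def2-SVP in the gas phase of the substituted carbon at substituted nitrogen path lies 2.1 kcal/mol above that of the substituted carbon at terminal nitrogen path.

What about the far side of the barrier, the two rings themselves? Turning to the products, the reaction energy in electronic energy between the separate, relaxed molecules of the two sides at ωB97M-V/def2-TZVP//B3LYP-D3(BJ)/def2-SVP in the gas phase on the substituted carbon at terminal nitrogen path, -76.1 kcal/mol, and that on the substituted carbon at substituted nitrogen path, -76.4 kcal/mol, are about the same. Then the geometry level's own energies: the barrier in electronic energy above the separated molecules at B3LYP-D3(BJ)/def2-SVP in the gas phase on the substituted carbon at terminal nitrogen path, 14.7 kcal/mol, is lower than that on the substituted carbon at substituted nitrogen path, 15.9 kcal/mol.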